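`C[Si](C)(C)[N:9]=[N+:1]=[N-:8].C[C:7]#[CH:5]>>C[Si](C)(C)[n:9]1[n:1][n:8][c:7](C)[cH:5]1`

`C[Si](C)(C)[N:9]=[N+:1]=[N-:8].OC[C:7]#[CH:5]>>C[Si](C)(C)[n:9]1[n:1][n:8][c:7](CO)[cH:5]1`

As drawn, from left to right, either reaction is a 1,3-dipolar cycloaddition of an azide to an alkyne.

One group separates the two structures: the substituent on C7 of the alkyne, methyl in the methyl member and hydroxymethyl in the hydroxymethyl member. The alkyne is propyne in the methyl member and propargyl alcohol in the hydroxymethyl member. In both, C7 is the internal alkyne carbon and C5 the terminal one, bearing a hydrogen. The azide is trimethylsilyl azide in both members: a silicon atom with three methyl groups is bonded to N9, and the chain runs N9, N1, N8, with a formal positive charge on N1 and a formal negative charge on N8. Two bonds form in either reaction, N9-C5 and N8-C7, and no bond breaks as drawn. C5-C7, a triple bond in the alkyne, is a ring bond in the product; N9-N1 and N1-N8, both double bonds in the azide, are ring bonds there too. The varied group sits directly on a reacting atom: C7 is one end of the new N8-C7 bond. In the hydroxymethyl member the hydroxyl stands on the methylene carbon attached to C7. Each product is a triazole, a ring of five atoms running N9, N1, N8, C7, C5, with the trimethylsilyl group on N9, a hydrogen on C5 and the methyl or hydroxymethyl group on C7.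

Both members' barriers are counted from the separated molecules; at 1.0 kcal/mol or less a gap counts as too close to call; the numbers compared are electronic energies in the gas phase; no structure is optimised anew for either level: the geometries are those of B3LYP-D3(BJ)/def2-SVP.

For the methyl member the barrier at B3LYP/def2-SVP is 23.3 kcal/mol, for the hydroxymethyl member it is 19.6 kcal/mol: the two lie 3.7 kcal/mol apart, and the hydroxymethyl member has the lower barrier.

At B3LYP-D3(BJ)/def2-SVP the calculation gives 17.9 kcal/mol for the methyl member and 13.7 kcal/mol for the hydroxymethyl member: the two lie 4.2 kcal/mol apart, and the hydroxymethyl member has the lower barrier.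

The change from B3LYP/def2-SVP to B3LYP-D3(BJ)/def2-SVP moves the methyl member's barrier by -5.4 kcal/mol and the hydroxymethyl member's by -5.9 kcal/mol; the gap, the hydroxymethyl member's barrier less the methyl member's, goes from -3.7 kcal/mol to -4.2 kcal/mol: a move of 0.5 kcal/mol.

Taking the counted pairs of the class together, 420 pairs of 327 reactions, the median size of a barrier's move is 6.4 kcal/mol, that of a gap's move 0.6 kcal/mol; 1.4 kcal/mol or less holds for eight of ten gaps; where the gap is called at B3LYP/def2-SVP, in 213 pairs, the order holds at B3LYP-D3(BJ)/def2-SVP in 163, turns in 7 and is too close to call in 43; the count holds this pair too.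

As for a further pair of this class, the gap at B3LYP-D3(BJ)/def2-SVP is estimated as the gap at B3LYP/def2-SVP, plus or minus 1.4 kcal/mol in eight cases of ten; against a gap's 0.6 kcal/mol, a barrier's own median move is 6.4 kcal/mol: twice as much or more; these numbers are on the change of level alone, not on how true either level is.

Worked on this pair: a move of 0.5 kcal/mol, within the 1.4 kcal/mol that eight of ten keep; the hydroxymethyl member has the lower barrier at B3LYP/def2-SVP and at B3LYP-D3(BJ)/def2-SVP alike: the order holds.

How often such an estimate holds was counted on some computed cases of the class; for further cases it may hold less often.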